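`O=[S@:4](c1ccc(Cl)cc1)[O:9][CH2:5][CH:2]=[CH2:3]`

A: One group separates these two reactions, the aryl group on S4. It is 4-chlorophenyl in `O=[S@:4](c1ccc(Cl)cc1)[O:9][CH2:5][CH:2]=[CH2:3]>>O=[S@@:4](c1ccc(Cl)cc1)([CH2:3][CH:2]=[CH2:5])=[O:9]` and 3-methoxyphenyl in `COc1cccc([S@@:4](=O)[O:9][CH2:5][CH:2]=[CH2:3])c1>>COc1cccc([S@:4](=O)([CH2:3][CH:2]=[CH2:5])=[O:9])c1`.

B: Everything else is identical? And where does that group stand relative to the reacting atoms?

A: Everything else is identical. The aryl ring is bonded directly to S4, an atom that gains a bond. C3-S4 forms and C5-O9 breaks in the same step. O9 stays on S4 and rises to a double bond. In the chain, C2-C5 rises to a double bond and C3-C2 drops to a single bond. At the transition state the reacting atoms form a ring of five atoms. The chlorine and the methoxy group both sit out on the aryl ring, away from that ring of five.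

B: Then three questions are open. Does a change on S4 move the barrier at all? How does C3-S4 stand at each transition state, given that this bond ends on the atom bearing the group? And how does C5-O9 stand, one atom away from S4 through O9?

A: Take the energy question. The level here is ωB97M-V/def2-TZVP//B3LYP-D3(BJ)/def2-SVP in the gas phase and the kind of energy electronic energy, save where another is named; a barrier is measured from the reactant at its lowest located minimum. For the barrier, going from the 3-methoxyphenyl member to the 4-chlorophenyl member raises the barrier in electronic energy above the reactant at its lowest located minimum at ωB97M-V/def2-TZVP//B3LYP-D3(BJ)/def2-SVP in the gas phase by 1.6 kcal/mol, from 34.9 kcal/mol to 36.5 kcal/mol.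

B: Now the two bonds, taken against each other in each member. How far has each come?

A: Bond orders are Wiberg bond orders in the IAO basis, at B3LYP-D3(BJ)/def2-SVP. C5-O9 is further along than C3-S4 at the transition state of the 4-chlorophenyl member, and C5-O9 is further along than C3-S4 at the transition state of the 3-methoxyphenyl member.

B: And member against member, bond by bond?

A: The two members are about the same in the mean share of their change in bond order that the two forming and breaking bonds have made, the share of its change in bond order that C3-S4 has made, the share of its change in bond order that C5-O9 has made and the synchronicity, all at the transition state.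

B: Where on the path does the saddle point stand?

A: The transition state is central in both members.

B: Where does the step end?

A: At the end S4 carries C3, the aryl ring and two oxygens, O9 among them. The reaction energy in electronic energy between the reactant and the product, each at its lowest located minimum at ωB97M-V/def2-TZVP//B3LYP-D3(BJ)/def2-SVP in the gas phase for the 3-methoxyphenyl member, -12.6 kcal/mol, and that for the 4-chlorophenyl member, -11.8 kcal/mol, are about the same.

B: One last look at the barriers, this time from the method behind the geometries. What does it give for the pair?

A: The barrier in electronic energy above the reactant at its lowest located minimum at B3LYP-D3(BJ)/def2-SVP in the gas phase for the 3-methoxyphenyl member, 33.6 kcal/mol, is lower than that for the 4-chlorophenyl member, 35.3 kcal/mol.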